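The bromo member: `Br[C@H:6]1[CH2:2][C:4](c2ccccc2)=[N:5]1>>Br/[CH:6]=[N:5]\[C:4](c1ccccc1)=[CH2:2]`. The cyclopropyl member: `c1ccc([C:4]2=[N:5][C@H:6](C3CC3)[CH2:2]2)cc1>>c1ccc([C:4](/[N:5]=[CH:6]\C2CC2)=[CH2:2])cc1`.

Read from left to right, both reactions drawn here are of one class: each is a four-electron ring opening of a 1-azetine.

What stays the same in both reactions is the skeleton: each starting material is a four-membered ring of three carbons and one nitrogen, with a phenyl group on the ring. Going round that ring, C4 carries the phenyl group and is double-bonded to N5, N5 is single-bonded to C6, C6 is bonded to C2, and the methylene carbon C2 closes back to C4. In the bromo member and the cyclopropyl member alike, C2-C6 breaks, and no bond forms between atoms that were apart. C4-N5 drops to a single bond, while C2-C4 and N5-C6 each rise to a double bond. The one group that is changed stands on C6, beside a hydrogen: the bromo member has a bromine atom there, and the cyclopropyl member has a cyclopropyl ring attached through one of its carbons. C6 is an end of the bond that breaks, so the group sits directly on a reacting atom. Each product is an open-chain azadiene: C2 is a methylene end, C4 keeps the phenyl group, N5 stands inside the chain, and C6 at the far end keeps its hydrogen and the member's group.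

The barriers are given in electronic energy, all of them at B3LYP-D3(BJ)/def2-SVP; one set of geometries, from the gas phase, serves both media; the zero of both barriers is the reactant at its lowest located minimum; which barrier is the lower is said only for gaps over 1.0 kcal/mol.

In the gas phase the calculation gives 41.3 kcal/mol for the bromo member and 36.6 kcal/mol for the cyclopropyl member: the two lie 4.7 kcal/mol apart, and the cyclopropyl member has the lower barrier.

In a conductor-like polarizable continuum model of acetonitrile, the bromo member has a barrier of 42.5 kcal/mol and the cyclopropyl member one of 36.9 kcal/mol; the gap is 5.6 kcal/mol, and the lower barrier is the cyclopropyl member's.

With the change of medium the bromo member's barrier moves by +1.2 kcal/mol and the cyclopropyl member's by +0.3 kcal/mol: the gap (the cyclopropyl member's barrier less the bromo member's) goes from -4.7 kcal/mol to -5.6 kcal/mol and so moves by 0.9 kcal/mol.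

For the 399 pairs counted in this class, which 336 reactions make up, a single barrier moves by a median of 0.4 kcal/mol, the gap of a pair by a median of 0.4 kcal/mol, signs left aside; eight of ten gaps stay within 0.9 kcal/mol; among the 266 pairs with a called gap in the gas phase the order is the same in the conductor-like model of acetonitrile for 248, the other way round for none and too close to call for 18; the count takes in this pair too.

When a further pair of the class is taken up, what the gap is in the gas phase serves as the estimate in the conductor-like model of acetonitrile, and eight of ten stay within 0.9 kcal/mol of that; a single barrier moves no further here than a gap: 0.4 kcal/mol in the median against 0.4 kcal/mol; these numbers are on the change of medium alone, not on how true the continuum model is.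

This pair's own move of the gap, 0.9 kcal/mol, lies within the 0.9 kcal/mol that covers eight cases of ten; the order of the two holds, with the cyclopropyl member the lower in the gas phase as in the conductor-like model of acetonitrile.

How often such an estimate holds was counted on some computed cases of the class; for further cases it may hold less often.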